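The first thing the forecaster saw was an aldehyde set against a diene: `C/[CH:3]=[CH:1]/[CH:2]=[CH:5]/Cl.c1coc([CH:8]=[O:6])n1>>C[C@H:3]1[CH:1]=[CH:2][C@@H:5](Cl)[C@@H:8](c2ncco2)[O:6]1`. The forecaster thought that an aldehyde would be a weak partner without a Lewis acid. As drawn, from left to right, this step is a hetero-Diels-Alder reaction of a diene with a heterodienophile. Partner A is `C/[CH:3]=[CH:1]/[CH:2]=[CH:5]/Cl`, which bears C1, C2, C3 and C5, and partner B is `[O:6]=[CH:8]c1ncco1`, which bears O6 and C8.

Start with what the drawing shows. C3 carries the methyl group and C5 carries the chlorine, so these two carbons are the ends of the diene. C8 is the aldehyde carbon, O6 is its oxygen, and the oxazole ring hangs on C8. The product joins C5 to C8 and C3 to O6, so a six-membered ring closes with the oxygen in it. C5-C8 and C3-O6 are the two new bonds. C8-O6 drops to a single bond, C5-C2 and C1-C3 drop to single bonds as well, and C2-C1 rises to a double bond.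

The forecaster turned next to the diene. It reasoned that the chlorine would pull electrons away inductively and that the methyl would give back only a little. The forecaster expected partner A to be a poor nucleophile for that reason. The forecaster expected the oxazole ring to help partner B a little and judged that help too small for an easy thermal step. The cost of bringing two molecules together should add to the barrier as well.

For the two new bonds the forecaster expected an uneven start. It reasoned that the electrophilic carbon C8 would bond to C5 ahead of the oxygen reaching C3. The forecaster pictured C5 as the end better able to attack, with the diene's occupied orbital polarized by the methyl at C3. It argued that C5-C8 should be clearly shorter than C3-O6 at the transition state. The forecaster reasoned that both forming bonds would still be long and that the reaction would give back only a mild amount of energy. It concluded that the transition state would be central overall.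

Now the computed path. Energies are given in free energy (low modes after Grimme, 1 M) at ωB97M-V/def2-TZVP//B3LYP-D3(BJ)/def2-SVP in the gas phase and a barrier is counted from the separated molecules, unless something else is named. For the overall balance, the calculation has a -10.3 kcal/mol reaction energy in free energy (low modes after Grimme, 1 M) between the separate, relaxed molecules of the two sides at ωB97M-V/def2-TZVP//B3LYP-D3(BJ)/def2-SVP in the gas phase. Counted in electronic energy, the saddle point carries a barrier of 15.8 kcal/mol in electronic energy above the separated molecules at B3LYP-D3(BJ)/def2-SVP in the gas phase. Anyone choosing a solvent asks next: what does the medium do? The barrier, counted from the separated molecules, moves by 0.3 kcal/mol on the way from the gas phase into the SMD (solvation model based on density) continuum model of acetonitrile, at B3LYP-D3(BJ)/def2-SVP, in electronic energy: the two values count as about the same. The barrier, counted from the separated molecules, moves by 0.8 kcal/mol on the way from the gas phase into the SMD (solvation model based on density) continuum model of toluene, at B3LYP-D3(BJ)/def2-SVP, in electronic energy: the two values count as about the same. Now the figure that matters for planning. On the geometries optimised at B3LYP-D3(BJ)/def2-SVP, the saddle point's and those of the minima on both sides, the barrier in free energy (low modes after Grimme, 1 M) above the separated molecules in the gas phase comes to 29.8 kcal/mol at B3LYP-D3(BJ)/def2-SVP, 34.2 kcal/mol at B3LYP-D3(BJ)/def2-TZVP, 33.5 kcal/mol at ωB97X-D/def2-SVP, 37.7 kcal/mol at ωB97X-D/def2-TZVP and 34.6 kcal/mol at ωB97M-V/def2-TZVP. The blind forecast of 31.0 kcal/mol for the barrier in free energy (low modes after Grimme, 1 M) above the separated molecules at ωB97M-V/def2-TZVP//B3LYP-D3(BJ)/def2-SVP in the gas phase lies 3.6 kcal/mol under the calculated value.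

What do the two partners pay to reach the saddle point? The electronic distortion energy of partner B at B3LYP-D3(BJ)/def2-SVP in the gas phase, 12.0 kcal/mol, is smaller than that of partner A, 28.3 kcal/mol. Against that stands an electronic interaction energy of -24.6 kcal/mol between the two distorted partners at the transition state at B3LYP-D3(BJ)/def2-SVP in the gas phase. The frontier orbitals come next. The gap from the HOMO of partner B to the LUMO of partner A at B3LYP-D3(BJ)/def2-SVP, 6.5 eV, is larger than the gap from the HOMO of partner A to the LUMO of partner B at B3LYP-D3(BJ)/def2-SVP, 3.9 eV. From here on, by bond order is meant the Wiberg bond order in the IAO basis, by charge the IAO charge, at B3LYP-D3(BJ)/def2-SVP. Partner A has given up 0.24 e of charge at the transition state, and partner B has taken up 0.24 e of charge at the transition state.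

This is the endo transition state, and its reacting atoms form a ring of six atoms. The optimised structure has C5-C8 at 2.09 Å at the transition state. The forecast of 2.02 Å for C5-C8 is 0.07 Å shorter than the calculated value and counts as a hit. The second new bond comes in with C3-O6 at 1.95 Å. The forecast of 2.30 Å for C3-O6 is 0.35 Å longer than the calculated value. The guess that C5-C8 would be clearly shorter than C3-O6 at the transition state does not hold: C5-C8 is the longer of the two. The finished ring has C5-C8 at 1.54 Å at the product end of the path and C3-O6 at 1.43 Å.

Bond orders tell the same part of the story in another currency. The bond order of C5-C8 at the transition state, 0.43, and that of C3-O6, 0.40, are about the same. The old framework of the diene shows a C2-C1 bond order of 1.48 at the transition state, a C5-C2 bond order of 1.35 and a C1-C3 bond order of 1.37. The aldehyde's carbonyl shows a C8-O6 bond order of 1.39. The path runs in one stage, and along the path C5-C8 and C3-O6 change together. How far have the two new bonds come? C5-C8 has covered 44% of the way to its product bond order at the transition state, and C3-O6 has covered 42% of the way to its product bond order. On average the two forming bonds stand at 43% of their change in bond order. The blind forecast that the transition state would be central holds: this is a central transition state.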